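How high is the barrier when this diazo compound adds to this alkyne, and where do the new bonds go?

Read the groups off the drawing: `COC(=O)[CH:1]=[N+:9]=[N-:5].Clc1ccc(C[C:2]#[CH:3])cc1>>COC(=O)[C@@H:1]1[N:9]=[N:5][C:2](Cc2ccc(Cl)cc2)=[CH:3]1`. On the left, C1 carries the ester group and one hydrogen, and it is bonded to N9, the middle nitrogen of the diazo unit, which bears the formal plus charge. N5 stands at the outer end with the formal minus charge. In the alkyne, C3 is the terminal carbon with its hydrogen, and C2 carries a methylene group, which leads to a benzene ring with chlorine in the para position.

On the right, C1 is bonded to C3 and N5 to C2, so a five-membered ring closes through C1, N9, N5, C2 and C3. Two bonds form, C1-C3 and N5-C2, and C1-N9 drops to a single bond. C3-C2 is drawn triple on the left and double on the right, and N9 and N5 are double-bonded in the ring. The ester group stays on C1, the methylene group stays on C2, and C3 keeps its hydrogen.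

The step drawn here, read from left to right, is a 1,3-dipolar cycloaddition of a diazo compound to an alkyne. The path runs in one stage. The charges are IAO charges and the bond orders are of Wiberg's kind, in the IAO basis. At the transition state the reacting atoms form a ring of five atoms, and the shape is s-trans: the oxygen of the non-reacting carbonyl group on C1 lies on the side of its bond to C1 away from the double bond C1-N9.

Where does the transition state lie? The transition state is reached at 33% of the stretch of the path in which the bonds change. How far have the two forming bonds come there? Early or late is judged here by the bond orders: on average the two forming bonds have come 29% of their way at the transition state (early under 40%, late over 60%), which makes it early; the place on the way, in per cent of the stretch, is a second measure.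

What follows is electronic energy at B3LYP-D3(BJ)/def2-SVP in the gas phase, with each barrier counted from the complex of the two partners, wherever nothing else is named. How high is that transition state? The calculation puts the climb at a 23.4 kcal/mol barrier at B3LYP-D3(BJ)/def2-SVP in the gas phase, in electronic energy, above the complex of the two partners. Beside that number stands a 25.8 kcal/mol barrier at ωB97M-V/def2-TZVP//B3LYP-D3(BJ)/def2-SVP in the gas phase, in electronic energy, above the complex of the two partners.

Now look at the pair C1 and C3 and the pair N5 and C2. 48% of the way along the stretch of the path in which the bonds change, the electronic energy at B3LYP-D3(BJ)/def2-SVP in the gas phase lies 19.5 kcal/mol above the complex of the two partners; C1-C3 measures 2.03 Å (bond order 0.55), N5-C2 measures 2.11 Å (0.48).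

Stay with the same atoms, C1 and C3, N5 and C2. 98% of the way along that stretch, the energy lies at -30.9 kcal/mol; C1-C3 measures 1.54 Å (bond order 0.98), N5-C2 measures 1.55 Å (0.99).

At 98% of that stretch the path is not yet at its end: the energy there lies 6.9 kcal/mol above the minimum at the product end of the path. The step as drawn comes out with a reaction energy of -37.8 kcal/mol at B3LYP-D3(BJ)/def2-SVP in the gas phase, in electronic energy, between the minima at the two ends of the path.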